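The ring of atoms in which the bonds change has five members at the transition state, and they come from this reaction: `C=CC[N+:9](=[CH2:2])[O-:5].COC[CH:1]=[CH2:6]>>C=CC[N:9]1[CH2:2][C@@H:1](COC)[CH2:6][O:5]1`. The transition state is endo. Let me read the two molecules properly. The one with the labels C2, N9 and O5 is a nitrone: C2 is a methylene joined to N9 by a double bond, N9 carries a formal plus charge and an allyl group, and O5 is bonded to N9 and carries a formal minus charge. The other molecule is allyl methyl ether, whose alkene carbons are C1 and C6: C6 is the methylene end, and C1 bears the methoxymethyl group.

Now the connections. C2 and O5 are the two ends of the three-atom chain, with N9 in the middle, and C1 and C6 are the two ends of the alkene. Joining end to end closes a ring, and the labels say which end meets which: C2 goes to C1, O5 goes to C6. So two bonds form in this one step, C2-C1 and O5-C6. C2-N9 drops to a single bond, and C1-C6 drops to a single bond. N9 takes no new bond.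

The product is an isoxazolidine. Its five-membered ring reads N9, C2, C1, C6, O5 and back to N9. The product carries no formal charge on N9 or O5. The methoxymethyl group stands on C1, which is a stereocentre as drawn, and the allyl group stands on N9. Counting double bonds: the two reactants hold three between them, the product holds one. The survivor is the allyl double bond, which takes no part here, and the ether oxygen is likewise untouched.

Each number in a solvent rests on single points at the gas-phase geometries, in electronic energy at B3LYP-D3(BJ)/def2-SVP, and is set against the gas phase; the barrier is counted from the complex of the two partners; up to 0.5 kcal/mol counts as about the same. The calculation gives this endo step a barrier of 12.9 kcal/mol in the gas phase. In the conductor-like model acetonitrile raises the barrier by 1.4 kcal/mol and toluene raises it by 0.7 kcal/mol. In SMD acetonitrile raises the barrier by 1.1 kcal/mol and toluene raises it by 0.7 kcal/mol. For each solvent the two continuum models, the conductor-like one and SMD, give barriers within 0.5 kcal/mol of each other. The charges are IAO charges. The labelled atoms are C2, N9 and O5 of the nitrone and C1 and C6 of the ether's alkene; at them C2-C1 and O5-C6 form, and C2-N9 and C1-C6 each drop to a single bond. The labelled atoms bear 0.28 e less charge, whatever its sign, at the transition state than at the reactant end of the path. Of every 100 steps computed alike whose labelled atoms bear over 0.10 e less charge, signs aside, at the transition state, acetonitrile in the conductor-like model lowers the barrier in 31, leaves it about the same in 35 and raises it in 34: this step is one of the 34 with the higher barrier; in SMD acetonitrile raises this step's barrier.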